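Let us start with what is drawn on the board. The diene `[CH2:3]=[CH:2]/[CH:1]=[CH:5]/OC(C)=O` carries an acetoxy group on C5, one end of the four-carbon chain that runs C5, C1, C2, C3. The other end, C3, is a plain methylene. The partner `O=C1[CH:7]=[CH:8]C(=O)O1` is a five-membered ring in which C7 and C8 each sit next to a carbonyl group. In the product `CC(=O)O[C@@H:5]1[CH:1]=[CH:2][CH2:3][C@H:7]2C(=O)OC(=O)[C@@H:8]12` we find two new bonds: C3-C7 forms and C5-C8 forms. Within the diene, C2-C1 rises to a double bond, while C3-C2 drops to a single bond and C1-C5 drops to a single bond. On the other partner, C7-C8 drops to a single bond. The reacting atoms make a ring of six at the transition state, and the path we look at is the exo one.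

What would one say with no computer at hand? The forecaster reasoned that the oxygen on the diene pushes electrons in, and it reasoned that the two carbonyl groups pull them out of the partner. Such a pairing should make the climb easier than for a bare diene. The forecaster thought that the exo approach would cost somewhat more than the alternative. For the reaction energy, the forecaster argued that trading two pi bonds for two sigma bonds should release a lot of energy. It expected the fused product to take back only a little of that.

Now we need a convention for our energies: the level is ωB97M-V/def2-TZVP//B3LYP-D3(BJ)/def2-SVP in the gas phase and the energies are given in electronic energy, unless something else is named; a barrier is counted from the separated molecules. For our saddle point the calculation gives a barrier of 13.0 kcal/mol in electronic energy above the separated molecules at ωB97M-V/def2-TZVP//B3LYP-D3(BJ)/def2-SVP in the gas phase. On the height of the climb, the blind forecast of 15.0 kcal/mol for the barrier in electronic energy above the separated molecules at ωB97M-V/def2-TZVP//B3LYP-D3(BJ)/def2-SVP in the gas phase was 2.0 kcal/mol too high, which counts as a hit. The product side comes out with a -44.6 kcal/mol reaction energy in electronic energy between the separate, relaxed molecules of the two sides at ωB97M-V/def2-TZVP//B3LYP-D3(BJ)/def2-SVP in the gas phase. The blind forecast of -35.0 kcal/mol for the reaction energy in electronic energy between the separate, relaxed molecules of the two sides at ωB97M-V/def2-TZVP//B3LYP-D3(BJ)/def2-SVP in the gas phase was 9.6 kcal/mol too high.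

One saddle point, several numbers on the board: keeping the structures of the saddle point and of the minima on both sides as B3LYP-D3(BJ)/def2-SVP gave them, the barrier in electronic energy above the separated molecules in the gas phase is 5.3 kcal/mol at B3LYP-D3(BJ)/def2-SVP, 17.0 kcal/mol at B3LYP/6-31G(d), 10.1 kcal/mol at B3LYP-D3(BJ)/def2-TZVP, 7.7 kcal/mol at PBE0-D3(BJ)/def2-TZVP and 13.0 kcal/mol at ωB97M-V/def2-TZVP. Taking the geometry's own level as our reference, going from B3LYP-D3(BJ)/def2-SVP to B3LYP-D3(BJ)/def2-TZVP//B3LYP-D3(BJ)/def2-SVP, in electronic energy in the gas phase, raises the barrier, counted from the separated molecules, by 4.8 kcal/mol. With another functional on those same structures, going from B3LYP-D3(BJ)/def2-SVP to PBE0-D3(BJ)/def2-TZVP//B3LYP-D3(BJ)/def2-SVP, in electronic energy in the gas phase, raises the barrier, counted from the separated molecules, by 2.4 kcal/mol. And for the remaining entry, going from B3LYP-D3(BJ)/def2-SVP to B3LYP/6-31G(d)//B3LYP-D3(BJ)/def2-SVP, in electronic energy in the gas phase, raises the barrier, counted from the separated molecules, by 11.6 kcal/mol.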